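`O=[CH:4][C@@H:9](O)[CH:8]=[CH2:1]`

The four atoms C1, C4, C8 and C9 make up the ring of reacting atoms at the saddle point of the step `O=[CH:4][C@@H:9](O)[CH:8]=[CH2:1]>>O=[CH:4][CH2:1]/[CH:8]=[CH:9]\O`. On the left-hand side, C9 carries a hydroxyl group, the formyl carbon C4 and a vinyl group, whose inner carbon is C8 and whose methylene end is C1. On the right-hand side, the formyl carbon C4 is bonded to C1, while C9 keeps its hydroxyl group. The formyl group has thus moved from one end of the three-carbon chain to the other. The C4-C1 bond forms and the C9-C4 bond breaks in the same step. C9-C8 rises to a double bond, and C8-C1 drops to a single bond. C9 is a stereocentre in the drawn reactant and an alkene carbon in the drawn product. Both sides contain the same atoms, so the step is an isomerisation.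

The saddle point and the minima on both sides were optimised at B3LYP-D3(BJ)/def2-SVP in the gas phase, and every other level named here is a single point on those geometries. How high is the saddle point above the reactant end of the path? What does the dispersion term contribute, and what happens on passing to each of the two levels that differ from the geometry's own in both functional and basis set? What follows is electronic energy at B3LYP-D3(BJ)/def2-SVP in the gas phase wherever nothing else is named, with each barrier counted from the minimum at the reactant end of the path.

The dispersion term comes first: at B3LYP-D3(BJ)/def2-SVP, in electronic energy, the D3(BJ) dispersion term moves the barrier, counted from the minimum at the reactant end of the path, by 0.6 kcal/mol, which counts as about the same. The next single point changes functional and basis set on the same structures: going from B3LYP-D3(BJ)/def2-SVP to M06-2X/def2-TZVP//B3LYP-D3(BJ)/def2-SVP, in electronic energy in the gas phase, raises the barrier, counted from the minimum at the reactant end of the path, by 1.1 kcal/mol. A last single point completes the series, and going from B3LYP-D3(BJ)/def2-SVP to ωB97M-V/def2-TZVP//B3LYP-D3(BJ)/def2-SVP, in electronic energy in the gas phase, raises the barrier, counted from the minimum at the reactant end of the path, by 3.1 kcal/mol.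

What, then, is the height of the saddle point at each level? On the geometries optimised at B3LYP-D3(BJ)/def2-SVP, the saddle point's and those of the minima on both sides, the barrier in electronic energy above the minimum at the reactant end of the path in the gas phase comes to 56.3 kcal/mol at B3LYP-D3(BJ)/def2-SVP, 56.8 kcal/mol at B3LYP/def2-SVP, 57.3 kcal/mol at M06-2X/def2-TZVP and 59.4 kcal/mol at ωB97M-V/def2-TZVP.

The two ends of the path remain: how far apart do the reactant and product minima lie at these same levels? For the geometry's own level, the calculation gives a reaction energy of -7.8 kcal/mol in electronic energy between the minima at the two ends of the path at B3LYP-D3(BJ)/def2-SVP in the gas phase. Next comes a reaction energy of -7.4 kcal/mol in electronic energy between the minima at the two ends of the path at B3LYP/def2-SVP//B3LYP-D3(BJ)/def2-SVP in the gas phase. The following single point yields a reaction energy of -5.2 kcal/mol in electronic energy between the minima at the two ends of the path at M06-2X/def2-TZVP//B3LYP-D3(BJ)/def2-SVP in the gas phase. The last single point on these structures gives a reaction energy of -5.1 kcal/mol in electronic energy between the minima at the two ends of the path at ωB97M-V/def2-TZVP//B3LYP-D3(BJ)/def2-SVP in the gas phase.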